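In `COc1ccc([C:9]#[N+:1][N-:5]C)cc1.CS[C:4]#[CH:3]>>COc1ccc(-[c:9]2[n:1][n:5](C)[cH:3][c:4]2SC)cc1` two bonds have to be made and none has to be broken outright: C9-C4 forms between the carbon end of the three-atom unit and the sulfur-bearing alkyne carbon, and N5-C3 forms between the nitrogen end of that unit and the terminal alkyne carbon. Getting the partners straight for later. The first molecule is an open chain of C9, N1 and N5, with C9 triple-bonded to N1, a formal plus charge on N1 and a formal minus charge on N5. C9 carries an aryl ring with a methoxy group para to the point of attachment; N5 carries a methyl group. The second molecule is an alkyne: C4 carries a methylthio group, joined through sulfur, and C3 carries a hydrogen. C9-N1 and C4-C3 are drawn triple in the reactants and end up as ring bonds in the product, where both formal charges are gone. The product's new feature is a five-membered ring with two adjacent nitrogens. Around that ring, C9 now bears the aryl ring, C4 the methylthio group, N5 the methyl group and C3 the hydrogen. 31 reactions that we have computed ourselves make up a card (the numbers of one class's reactions, counted together) of this reaction's class: each is, as drawn, a 1,3-dipolar cycloaddition of a nitrile imine to an alkyne; these reactions all pair a nitrile imine with a terminal alkyne; where a reaction has more than one path, the card counts the one that bonds the substituted carbon of the alkyne to the carbon end of the dipole. A barrier counts from the complex of the two partners; all energies are electronic, at ωB97M-V/def2-TZVP//B3LYP-D3(BJ)/def2-SVP in the gas phase. Eight of ten barriers of the card lie between 9.3 kcal/mol and 14.0 kcal/mol; the median is 12.0 kcal/mol. For a member left out, the estimate by the others' median lies 1.7 kcal/mol from its calculated barrier on the mean; it comes within two kcal/mol for 65% of the members. Made without this reaction, the estimate is 12.0 kcal/mol. Calculated, this reaction's barrier is 8.4 kcal/mol. This reaction's barrier falls under the lower end of the span of eight of ten of the card's barriers. By 3.6 kcal/mol the estimate is too high: a miss larger than the card's mean error, 1.7 kcal/mol. At the saddle point, eight of ten of the card's reactions show C9-C4 at 2.32 Å to 2.47 Å; estimate 2.37 Å, calculation 2.49 Å; eight of ten of the card's reactions show N5-C3 at 2.27 Å to 2.48 Å; estimate 2.39 Å, calculation 2.29 Å.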